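`[Pd+:2](<-[P:6](C1CCCCC1)(C1CCCCC1)C1CCCCC1)(<-[OH:5][B-:1](O)([c:3]1sccc1)O)[c:4]1sc(nc1-c1ccccc1)NC(=O)c1c(cccc1)O`

A thienyl group sits on boron through C3, and a thiazolyl group sits on palladium through C4; the thiazole ring also carries a phenyl group and an amide leading to a hydroxyphenyl ring. The step is drawn here: `[Pd+:2](<-[P:6](C1CCCCC1)(C1CCCCC1)C1CCCCC1)(<-[OH:5][B-:1](O)([c:3]1sccc1)O)[c:4]1sc(nc1-c1ccccc1)NC(=O)c1c(cccc1)O>>[Pd:2](<-[P:6](C1CCCCC1)(C1CCCCC1)C1CCCCC1)(<-[OH:5][B:1](O)O)([c:3]1cccs1)[c:4]1sc(NC(c2c(O)cccc2)=O)nc1-c1ccccc1`

What happens here is a transmetalation from a bound boronate. Pd2 carries tricyclohexylphosphine through P6. The metal also holds C4 and O5, while B1 carries C3, O5 and two hydroxy groups. This is a single step of the cycle, from a complex taken as formed. Pd2-C3 forms and C3-B1 breaks. C3 already touches Pd2 at the start, though the drawing shows no bond between the two. The origin of both energies and geometries is a neural network potential named OrbMol v2.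

The forecaster read the palladium as a cationic centre held by a strongly donating phosphine, with C3 already leaning into the vacant site opposite P6 and the ring of Pd2, O5, B1 and C3 preorganised. Little reorganisation seemed necessary, and the step looked like a slide of C3 from boron to palladium. The electron-rich thienyl carbon on a negatively charged boron appeared strongly nucleophilic toward the cationic metal, which pointed to a low barrier, kept from vanishing by the strain of the ring and the crowding from the cyclohexyl groups. At the saddle point the forecaster pictured C3 bridging, with its bond to palladium still longer than in the product and its bond to boron stretched, in a moderately early to central position. Boron was expected to become a neutral trigonal centre as the charge separation between metal and borate collapsed, a strong gain in the gas phase, and a strong metal–carbon bond was to form as well. Against this stood O5 turning into a weak neutral donor and the strain of the two aryl groups sitting cis to each other. On balance the forecaster anticipated a clearly exothermic step.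

The calculated path begins with the bonds in play. Pd2-C3 is 2.36 Å in the first minimum, 2.14 Å at the saddle and 2.05 Å in the second minimum. The guess of 2.17 Å for the forming bond at the transition state turned out 0.03 Å too long. C3-B1 passes from 1.65 Å in the first minimum to 2.02 Å in the transition structure. The guess for the breaking bond at the transition state, 1.95 Å, proved 0.07 Å too short. Around Pd2, C3 faces P6 and O5 faces C4 in the transition structure. The angle P6-Pd2-C3 is 174° at the transition state and 172° in the second minimum, and at the transition state Pd2-P6 comes to 2.31 Å; it is 2.27 Å in the first minimum and 2.38 Å in the second minimum. Pd2-O5 goes from 2.12 Å in the first minimum to 2.15 Å at the transition state, while Pd2-C4 stays at 1.97 Å throughout.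

Gas-phase electronic energy is meant, counted from the starting minimum, save where noted. The path crosses a saddle point 10.3 kcal/mol above the start in electronic energy and gives a free energy barrier of 9.4 kcal/mol at 298 K (low modes after Grimme). The path was traced from one starting conformer. The forecast of 9.0 kcal/mol for the barrier in electronic energy came out 1.3 kcal/mol too low. The potential was built to copy ωB97M-V in def2-TZVPD. The same saddle point leaves 13.8 kcal/mol in electronic energy for the reverse step. The step ends 3.5 kcal/mol below its start in electronic energy, and the free energy of the step at 298 K comes to -4.0 kcal/mol. For the end minus the start in electronic energy the guess was -15.0 kcal/mol, 11.5 kcal/mol too low.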